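What stands on the reacting atoms, as drawn? The 3-methoxyphenyl member is `COc1cccc([C@H:2]([CH2:1][CH:4]=[CH2:6])[CH:8]=[CH2:9])c1>>COc1cccc(/[CH:2]=[CH:8]/[CH2:9][CH2:6][CH:4]=[CH2:1])c1`, and the phenoxy member is `c1ccc(O[C@H:2]([CH2:1][CH:4]=[CH2:6])[CH:8]=[CH2:9])cc1>>c1ccc(O/[CH:2]=[CH:8]/[CH2:9][CH2:6][CH:4]=[CH2:1])cc1`. Only the group on C2 differs. The 3-methoxyphenyl member has a benzene ring joined to it through carbon, with the methoxy group meta to that join; the phenoxy member has an oxygen there, and the oxygen carries a phenyl ring. The labels say what must change. C1-C2 breaks and C6-C9 forms, C4-C1 and C2-C8 rise to double bonds, and C6-C4 and C8-C9 drop to single bonds. The varied group therefore sits directly on an atom that loses a bond.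

What should a group in that position do? The forecaster pictured C2, C8 and C9 as an allyl-like half at the saddle point. It reasoned that anything stabilizing that half would lower the barrier. It expected the aryl ring to conjugate strongly with this fragment, and it expected the meta methoxy group to change little. The forecaster argued that the oxygen lone pair would be shared with its phenyl ring. A single oxygen donor should stabilize the fragment less than a conjugated aryl ring would. The forecaster expected the 3-methoxyphenyl member to have the lower barrier, and it guessed a size for the gap.

What follows is electronic energy at ωB97M-V/def2-TZVP on geometries from B3LYP-D3(BJ)/def2-SVP in the gas phase, with each barrier counted from the reactant at its lowest located minimum, wherever nothing else is named. The blind forecast that the 3-methoxyphenyl member would have the lower barrier holds: the barrier in electronic energy above the reactant at its lowest located minimum at ωB97M-V/def2-TZVP//B3LYP-D3(BJ)/def2-SVP in the gas phase for the 3-methoxyphenyl member, 35.6 kcal/mol, is lower than that for the phenoxy member, 39.0 kcal/mol. On the size of the gap, the blind forecast of 2.0 kcal/mol for the gap by which the 3-methoxyphenyl member would lie below the other, both barriers taken in electronic energy above the reactant at its lowest located minimum at ωB97M-V/def2-TZVP//B3LYP-D3(BJ)/def2-SVP in the gas phase, came out 1.4 kcal/mol too small, which counts as a hit. How far apart do the two barriers stand? The barrier in electronic energy above the reactant at its lowest located minimum at ωB97M-V/def2-TZVP//B3LYP-D3(BJ)/def2-SVP in the gas phase of the 3-methoxyphenyl member lies 3.4 kcal/mol below that of the phenoxy member.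

What has to be looked at in each transition state? C2 carries the group, and the bond to ask about next is C1-C2. Bond orders are Wiberg bond orders in the IAO basis, at B3LYP-D3(BJ)/def2-SVP. The two members are about the same in the C1-C2 distance, the mean share of their change in bond order that the two forming and breaking bonds have made and the synchronicity, all at the transition state. What of C6-C9, at the other end of the six reacting atoms? C6-C9 at the transition state of the phenoxy member, 2.15 Å, is shorter than that bond at the transition state of the 3-methoxyphenyl member, 2.20 Å. And how do the two bonds compare in length within each member? C1-C2 at the transition state of the phenoxy member, 2.10 Å, is shorter than C6-C9, 2.15 Å, and C1-C2 at the transition state of the 3-methoxyphenyl member, 2.12 Å, is shorter than C6-C9, 2.20 Å. Where on the path do the saddle points stand? The transition state is central in both members. Where does the step end? The reaction energy in electronic energy between the reactant and the product, each at its lowest located minimum at ωB97M-V/def2-TZVP//B3LYP-D3(BJ)/def2-SVP in the gas phase for the 3-methoxyphenyl member, -3.1 kcal/mol, is lower than that for the phenoxy member, -1.2 kcal/mol. One question remains: how far does the gap between the barriers hang on the level of the energy? The barrier in electronic energy above the reactant at its lowest located minimum at B3LYP-D3(BJ)/def2-SVP in the gas phase for the phenoxy member, 31.8 kcal/mol, is higher than that for the 3-methoxyphenyl member, 28.1 kcal/mol.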